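The reactant `CN1[CH2:1][C:6](c2ccc(F)cc2)=[C:3](C)[CH2:8]1` is a ring of four carbons and one nitrogen, and a methyl group is bonded to the nitrogen. Two methylene carbons, C1 and C8, flank that nitrogen; H1 on C1 and H8 on C8 are the named hydrogens, one from each methylene group. Between these two carbons stands the one ring double bond, C6-C3. C6 carries a fluorophenyl group and C3 a methyl group, so C1 has the aryl-bearing carbon as its neighbour and C8 the methyl-bearing one. The two ends of the ring therefore differ as drawn, although each is a carbon between the nitrogen and the double bond. C1 and C8 are both bonded to the nitrogen, so H1 and H8 stand on carbons separated by a single ring atom on that side and by two, C6 and C3, on the other.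

The whole change is drawn as `CN1[CH2:1][C:6](c2ccc(F)cc2)=[C:3](C)[CH2:8]1>>Cn1[cH:1][c:6](-c2ccc(F)cc2)[c:3](C)[cH:8]1.[H][H]`. The products are `C[c:3]1[cH:8]n(C)[cH:1][c:6]1-c1ccc(F)cc1`, a pyrrole with the same substituents on the same carbons, and dihydrogen, `[H][H]`. Setting the two sides against each other gives the bookkeeping. One hydrogen leaves C1 and one leaves C8, so H1-C1 and C8-H8 break, and the two departing atoms are joined to each other, so H1-H8 forms. C1 and C8 each hold four single bonds in the reactant; in the product each has three neighbours and keeps its second hydrogen as a ring hydrogen. In the drawn product the ring double bonds stand at C1-C6 and C3-C8, and C6-C3 is a single bond. The nitrogen, both methyl groups and the fluorophenyl group keep all their bonds. What remains to ask is how high the saddle point of this step stands.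

Each number in a solvent rests on single points at the gas-phase geometries, in electronic energy at B3LYP-D3(BJ)/def2-SVP, and is set against the gas phase; the barrier is counted from the minimum at the reactant end of the path; up to 0.5 kcal/mol counts as about the same. For this step the calculation finds a barrier of 45.8 kcal/mol in the gas phase. In acetonitrile the conductor-like model lowers the barrier by 1.2 kcal/mol and SMD lowers it by 0.9 kcal/mol. In toluene the conductor-like model lowers the barrier by 0.6 kcal/mol and SMD lowers it by 0.2 kcal/mol: the second counts as about the same as in the gas phase. In the conductor-like model the barrier comes out 0.6 kcal/mol lower in acetonitrile than in toluene. Charges are IAO charges. The named atoms are the ring carbons C1, C6, C3 and C8 and the hydrogens H1 and H8: H1-C1 and C8-H8 break, H1-H8 forms, C1-C6 and C3-C8 rise to double bonds, and C6-C3 drops to a single bond. Signs aside, the named atoms bear 0.22 e less charge at the transition state than at the reactant end of the path. In every 100 steps computed alike whose named atoms bear over 0.10 e less charge, signs aside, at the transition state, acetonitrile in the conductor-like model lowers the barrier in 31, raises it in 34 and leaves it about the same in 35: this step belongs to the 31 with the lower barrier; in SMD acetonitrile lowers this step's barrier.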